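`C=C[CH2:1][N:2]1[CH2:3][CH2:7][N:5]([C@H:8](c2ccccc2)c2ccc(C(=O)Nc3ccc(OC)cc3)cc2)[CH2:4][CH2:6]1`

Every bond stays in its place on both sides of this step, and the configuration at C8 stays with it; start and end carry the same drawing. Here is the molecule: `C=C[CH2:1][N:2]1[CH2:3][CH2:7][N:5]([C@H:8](c2ccccc2)c2ccc(C(=O)Nc3ccc(OC)cc3)cc2)[CH2:4][CH2:6]1`. The geometries and energies stem from a neural network potential, OrbMol v2. We now look for the part that folds, and we find it in the saturated ring C3-C7-N5-C4-C6-N2, where N2 and N5 face each other across the ring. C3, C7, C4 and C6 are methylene groups and carry only hydrogens, whereas each nitrogen carries a substituent. On N2 sits an allyl group, attached through C1. On N5 sits C8, a stereogenic carbon that holds a hydrogen, a phenyl ring and a benzene ring; that benzene ring bears, para to C8, an amide leading on to a para-methoxyphenyl group. Each nitrogen is bonded to three carbons. What happens here is a piperazine ring passing out of its chair. The drawing leaves us with some questions on the board. Which way do C1 and C8 point in the chair we start from? Where does the ring go when it leaves? What happens at each nitrogen along the way, and how deeply is the ring puckered at each point? What does the trip cost? The chair is the one in which C8 on N5 is equatorial and C1 on N2 is equatorial. A chair stands at the start and a twist-boat at the end. We take N2 first. The sum of the three bond angles at N2 goes from about 340° in the chair to 346° at the top and to about 345° in the twist-boat. The sum of the three bond angles at N5 moves from about 330° through 332° at the top to about 335°. At the top the ring's puckering amplitude comes to 0.61 Å; it is 0.59 Å in the chair and 0.74 Å in the twist-boat. With the shapes on the board, we turn to the energies. Barriers count from the starting form, in gas-phase electronic energy. The ring has to make a climb of 11.1 kcal/mol to the saddle point. A single initial conformer lies behind the barrier. Counted from the start, the final form is 7.3 kcal/mol higher. Our energy diagram also carries 3.8 kcal/mol for the reverse step. The potential approximates ωB97M-V with def2-TZVPD. We write these figures beside our sketches of the ring at the three points. Other ways out of this chair, and the other chair, were not computed.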